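Start with what the forecaster could see, and what not. It had the two drawn molecules, the list of bonds that change, the method and the question. It had no number from the calculation. You are in the same position for the next minute, so look at the structures with me.

Partner A is `C[O:2][C:9][O:7]C`, which bears O2, O7 and C9, and partner B is `O=C1[CH:6]=[CH:3]CO1`, which bears C3 and C6. In partner A the carbon C9 carries two methoxy groups, through O2 and O7, and nothing else. In partner B the atoms C3 and C6 are joined by the double bond of a five-membered lactone ring; C6 is attached to the carbonyl carbon, C3 to the ring methylene group. What has to happen? C9-C6 forms and C9-C3 forms, so a three-membered ring closes onto the lactone, and C6-C3 drops to a single bond.

How did the forecast run from here? The forecaster reasoned that the oxygen lone pairs feed the empty orbital on C9, so that the carbene would be stabilised and would react through its filled orbital. It thought that the carbonyl group draws electron density toward itself, so that C3 should be the natural place of attack. The forecaster therefore expected a lopsided approach, with C9-C3 the shorter forming bond and C9-C6 expected to trail it. On the barrier, the forecaster argued that the electronic pairing of the two molecules should be favourable, but that bringing two molecules into one ordered structure would cost entropy. It also reasoned that a stabilised carbene and a product lying below the reactants should give a transition state that looks like the separated molecules, with both forming bonds expected to be long still; the first of these two reasons is mistaken, since stabilising a carbene tends to make the transition state later, not earlier.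

Now the geometry of the saddle point, bond by bond. The optimised structure has C9-C6 measuring 2.59 Å at the transition state. Here the forecast of 2.60 Å for C9-C6 is 0.01 Å longer than the calculated value and counts as a hit. And the other contact of C9? In the calculation you find C9-C3 measuring 1.97 Å. On that distance, the forecast of 2.15 Å for C9-C3 is 0.18 Å longer than the calculated value.

How far have the bonds come by then? One word on definitions before you read such figures: the bond orders are of Wiberg's kind, in the IAO basis and the charges are IAO charges, at B3LYP-D3(BJ)/def2-SVP. At the saddle point C9-C6 has covered 27% of the way to its product bond order at the transition state, while C9-C3 has covered 50% of the way to its product bond order. Counting both, the two forming bonds have made 39% of their change in bond order on average. The blind forecast that the transition state would be early holds: the saddle point is early.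

What remains is the height of the climb. You need the convention once: what follows is free energy (low modes after Grimme, 1 M) at ωB97M-V/def2-TZVP on geometries from B3LYP-D3(BJ)/def2-SVP in the gas phase wherever nothing else is named, with each barrier counted from the separated molecules. The two molecules meet a barrier of 23.2 kcal/mol in free energy (low modes after Grimme, 1 M) above the separated molecules at ωB97M-V/def2-TZVP//B3LYP-D3(BJ)/def2-SVP in the gas phase. As to this last item, the blind forecast of 16.0 kcal/mol for the barrier in free energy (low modes after Grimme, 1 M) above the separated molecules at ωB97M-V/def2-TZVP//B3LYP-D3(BJ)/def2-SVP in the gas phase lies 7.2 kcal/mol under the calculated value.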